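Which bonds have to be made and broken to take this four-membered ring apart, and what does each reacting atom carry?

Take the step `C[C:4]1(C)[C:5](=O)[O:7][C@H:3]1c1cccc([N+](=O)[O-])c1>>C[C:4](C)=[CH:3]c1cccc([N+](=O)[O-])c1.O=[C:5]=[O:7]`: the bonds that must break are C4-C5 and C3-O7.

The step drawn here, read from left to right, is a loss of carbon dioxide from a beta-lactone ([2+2] cycloreversion to an alkene).

Let us go through the reactant slowly. Its ring holds four atoms: C3, C4, C5 and O7, with O7 as the one ring oxygen. C5 is the carbonyl carbon of the lactone, bonded to C4, to O7 and, outside the ring, to a doubly bonded oxygen. C4 bears two methyl groups. C3 bears one hydrogen and a benzene ring, and that benzene ring has a nitro group meta to C3. C3 is also the one stereocentre of the molecule as drawn.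

No pair of atoms that stands unbonded in the reactant becomes bonded in the products. What changes beyond the two breaking bonds is the order of two bonds that already exist. C4-C3 rises to a double bond, which gives the alkene. O7-C5 rises to a double bond, which gives carbon dioxide, whose second oxygen is the one C5 already carried. The stereocentre at C3 is gone in the alkene, and with two identical methyl groups on C4, that alkene as drawn has no cis or trans form.

The geometries are those optimised in the gas phase, and a solvent model enters by single-point energies on them; all barriers rest on electronic energies from B3LYP-D3(BJ)/def2-SVP; barriers are heights above the reactant at its lowest located minimum. From the gas phase to a conductor-like polarizable continuum model of acetonitrile this step's barrier goes from 38.9 kcal/mol to 35.1 kcal/mol; that makes a shift of -3.8 kcal/mol. Taking the 172 counted steps of the class together, the median of the shifts is -4.1 kcal/mol, and -6.8 kcal/mol to -0.6 kcal/mol is the span of eight in ten; this step, itself counted, lies within that span. As for a further step of this class, to get the barrier in the conductor-like model of acetonitrile, take 4.1 kcal/mol off the one in the gas phase, plus or minus 3.5 kcal/mol (so far does the span reach from its median); no error of a continuum model is in that margin, only the spread of the shift; the margin of this class is larger than half of its median shift (3.5 kcal/mol against 4.1 kcal/mol): in eight of ten counted steps the barrier shifts the same way, by -6.8 kcal/mol at one end and -0.6 kcal/mol at the other. This step's barrier by the rule is 38.9 kcal/mol less 4.1 kcal/mol, which is 34.8 kcal/mol; the calculation in the conductor-like model of acetonitrile gives 35.1 kcal/mol; the two lie 0.3 kcal/mol apart, inside the margin; had nothing been taken off, 3.8 kcal/mol would lie between the two.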